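I look at the step as drawn: `[C:9]1(=[CH2:6])C(=O)S[C@H](CCCCCC)[CH:1]1.[CH:8](=[CH2:3])S(c1ccccc1)(=O)=O>>c1(ccccc1)S(=O)([CH:8][CH2:3][C@H:1]1[C:9](C(=O)S[C@@H]1CCCCCC)=[CH2:6])=O`. The forecaster thought of the substrate as an allyl-type radical, shared between C1 and C6. It reasoned that the carbonyl on the central carbon should offer little extra stabilisation. The forecaster judged that the radical center should keep moderately nucleophilic character. It expected the vinyl sulfone to be a good acceptor. The forecaster argued that polar matching should lower the barrier somewhat. Even so, it thought this radical much less reactive than a simple alkyl radical. The forecaster reasoned that the step would trade a carbon-carbon pi bond for a sigma bond. It also expected the allylic delocalisation to be given up, with only modest stabilisation gained from the sulfonyl group. The step should therefore be only mildly exothermic. The forecaster assumed that the bound partners would have to give up part of their attraction. It concluded with a figure for the barrier. The forecaster inferred that a mildly exothermic step should have a somewhat later transition state than alkyl radical additions. It guessed a length for the forming C1-C3 bond.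

Now I go back to the drawing and commit to what it shows. The ring of the substrate has five atoms: C1, C9, a carbonyl carbon, sulfur and the carbon with the hexyl chain. C9 carries the methylene carbon C6. In the sulfone, C8 bears the sulfonyl group and C3 is the methylene end. One bond forms, C1-C3. C3-C8 falls to a single bond. In the product, the drawing puts the unpaired electron on C8.

The step is an attack of a carbon radical on an alkene bearing an acceptor group.

One convention comes next: gas-phase electronic energy is meant, counted from the complex of the two partners. The source of the energies and structures is a neural network potential, OrbMol v2.

First I ask how high the step stands. The computation finds a barrier of 14.8 kcal/mol. The blind guess of 13.0 kcal/mol for the barrier lay 1.8 kcal/mol too low. The barrier starts from a single conformer and arrangement of the partners, and a lower one is not ruled out.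

Then the balance of the step: I note a reaction energy of -6.8 kcal/mol, between the minima at either end.

Now the bonds, one at a time. For the carbon-carbon bond of the sulfone I write down C3-C8 measuring 1.32 Å at the path's start, C3-C8 measuring 1.37 Å in the transition state and C3-C8 measuring 1.48 Å at the end of the path. The ring bond beside the exocyclic carbon shows C9-C1 measuring 1.37 Å at the reactant end, C9-C1 measuring 1.43 Å at the transition state and C9-C1 measuring 1.50 Å at the path's product end. The exocyclic bond has C6-C9 at 1.38 Å at the start of the path, C6-C9 measuring 1.34 Å at the saddle and C6-C9 measuring 1.32 Å at the path's end.

One bond remains, the new one. I find C1-C3 at 1.55 Å in the path's last minimum and C1-C3 measuring 2.11 Å in the transition structure. The guess of 2.22 Å for C1-C3 turned out 0.11 Å too long. The potential was fitted to ωB97M-V/def2-TZVPD.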